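I start with the drawing: `C[C:3]1=[C:5](c2ccco2)[CH2:6]O[CH2:7]1>>C[c:3]1[c:5](-c2ccco2)[cH:6]o[cH:7]1.[H][H]`. The ring on the left has five atoms: C3, C5, C6, C7 and one oxygen. C3 carries a methyl group. C5 carries a furan ring. These two carbons share the ring double bond. C6 is bonded to C5, C7 is bonded to C3, and each of the two is a methylene carbon bonded to the ring oxygen. So the oxygen lies between the two carbons that give up hydrogen. H6 is on C6 and H7 is on C7. On the right the ring has become a furan of its own, still carrying the methyl group and the first furan ring, and H6 and H7 have left as one molecule.

As drawn, from left to right, this step is a loss of dihydrogen from a five-membered ring (a 1,4-elimination across the ring).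

I write the changes out one by one. H6-H7 forms. H6-C6 breaks. C7-H7 breaks. C5-C3 drops to a single bond. C6-C5 rises to a double bond. C3-C7 rises to a double bond.

Now the questions I have to settle. How high is the saddle point above the reactant? How far does that height move when the level changes? Does the medium move it? Where does the step end?

Energies are given in electronic energy at ωB97M-V/def2-TZVP//B3LYP-D3(BJ)/def2-SVP in the gas phase, unless something else is named, and a barrier is counted from the reactant at its lowest located minimum. The calculation finds a 55.4 kcal/mol barrier in electronic energy above the reactant at its lowest located minimum at ωB97M-V/def2-TZVP//B3LYP-D3(BJ)/def2-SVP in the gas phase.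

Now I turn to the other levels. Keeping the structures of the saddle point and of the minima on both sides as B3LYP-D3(BJ)/def2-SVP gave them, the barrier in electronic energy above the reactant at its lowest located minimum in the gas phase is 52.6 kcal/mol at B3LYP-D3(BJ)/def2-SVP, 54.2 kcal/mol at B3LYP-D3(BJ)/def2-TZVP, 55.7 kcal/mol at ωB97X-D/def2-SVP and 55.4 kcal/mol at ωB97M-V/def2-TZVP. Then I set two of them against the level of the geometry. In electronic energy in the gas phase, the change from B3LYP-D3(BJ)/def2-SVP to B3LYP-D3(BJ)/def2-TZVP//B3LYP-D3(BJ)/def2-SVP raises the barrier, counted from the reactant at its lowest located minimum, by 1.6 kcal/mol. In electronic energy in the gas phase, the change from B3LYP-D3(BJ)/def2-SVP to ωB97X-D/def2-SVP//B3LYP-D3(BJ)/def2-SVP raises the barrier, counted from the reactant at its lowest located minimum, by 3.1 kcal/mol.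

Last comes the medium, one solvent at a time. Going from the gas phase to a conductor-like polarizable continuum model of acetonitrile at B3LYP-D3(BJ)/def2-SVP, in electronic energy, moves the barrier, counted from the reactant at its lowest located minimum, by 0.0 kcal/mol, which counts as about the same, and going from the gas phase to the SMD (solvation model based on density) continuum model of acetonitrile at B3LYP-D3(BJ)/def2-SVP, in electronic energy, moves the barrier, counted from the reactant at its lowest located minimum, by 0.1 kcal/mol, which counts as about the same. I do the same for the second solvent. Going from the gas phase to a conductor-like polarizable continuum model of toluene at B3LYP-D3(BJ)/def2-SVP, in electronic energy, moves the barrier, counted from the reactant at its lowest located minimum, by 0.0 kcal/mol, which counts as about the same, and going from the gas phase to the SMD (solvation model based on density) continuum model of toluene at B3LYP-D3(BJ)/def2-SVP, in electronic energy, moves the barrier, counted from the reactant at its lowest located minimum, by 0.3 kcal/mol, which counts as about the same.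

I finish where the step leads: the new ring and dihydrogen. The step has a reaction energy of 16.3 kcal/mol in electronic energy between the minima at the two ends of the path at ωB97M-V/def2-TZVP//B3LYP-D3(BJ)/def2-SVP in the gas phase. It also has a reaction energy of 15.1 kcal/mol in electronic energy between the minima at the two ends of the path at B3LYP-D3(BJ)/def2-SVP in the gas phase.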